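`COCc1ccc(-[c:6]2[n:4][n:7][n:5](C)[n:9]2)cc1`

Let us put the ring on the board and look at what hangs on it. C6 carries a benzene ring, and that ring has a methoxymethyl group para to C6. N5 carries a methyl group. N9 links C6 to N5, and the pair N4 and N7 links them the other way round the ring, with nothing attached to either of them. We write the step as `COCc1ccc(-[c:6]2[n:4][n:7][n:5](C)[n:9]2)cc1>>COCc1ccc([C:6]#[N+:9][N-:5]C)cc1.[N:4]#[N:7]`.

As drawn, from left to right, this step is a loss of dinitrogen from a 2,5-disubstituted tetrazole to a nitrile imine.

Two bonds break, C6-N4 and N5-N7. N4 and N7 leave as dinitrogen, and C6, N9 and N5 remain as a chain, with a positive charge drawn on N9 and a negative one on N5.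

How high should this climb be? The forecaster reasoned that the saddle point must disturb a delocalized ring while two sigma bonds stretch. The forecaster judged that the forming triple bonds should repay this only in part. The forecaster expected some help from the methyl and aryl groups with the developing dipole. It judged that this help should be too weak to change the picture much. And the end of the step? The forecaster reasoned that opening the ring to a high-energy dipole should cost more than the dinitrogen triple bond returns. It expected conjugation with the aryl group to soften that cost.

Now we need an energy. Energies are given in electronic energy at ωB97M-V/def2-TZVP//B3LYP-D3(BJ)/def2-SVP in the gas phase, unless something else is named, and a barrier is counted from the reactant at its lowest located minimum. The calculation arrives at a barrier of 51.7 kcal/mol in electronic energy above the reactant at its lowest located minimum at ωB97M-V/def2-TZVP//B3LYP-D3(BJ)/def2-SVP in the gas phase. The blind forecast of 44.0 kcal/mol for the barrier in electronic energy above the reactant at its lowest located minimum at ωB97M-V/def2-TZVP//B3LYP-D3(BJ)/def2-SVP in the gas phase lies 7.7 kcal/mol under the calculated value.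

We now take the kinds of energy one at a time. With zero-point energy included, we have a barrier of 47.9 kcal/mol in electronic energy with zero-point energy above the reactant at its lowest located minimum at ωB97M-V/def2-TZVP//B3LYP-D3(BJ)/def2-SVP in the gas phase. For the enthalpy, we write a barrier of 48.6 kcal/mol in enthalpy above the reactant at its lowest located minimum at ωB97M-V/def2-TZVP//B3LYP-D3(BJ)/def2-SVP in the gas phase.

The free energy of activation is the free-energy difference between the saddle point and the reactant, the quantity that enters the rate of the step. Here we find a barrier of 46.9 kcal/mol in free energy (harmonic, 1 atm) above the reactant at its lowest located minimum at ωB97M-V/def2-TZVP//B3LYP-D3(BJ)/def2-SVP in the gas phase. Moving the standard state, we have a barrier of 46.9 kcal/mol in free energy (harmonic, 1 M) above the reactant at its lowest located minimum at ωB97M-V/def2-TZVP//B3LYP-D3(BJ)/def2-SVP in the gas phase. Treating the low modes after Grimme, we arrive at a barrier of 47.2 kcal/mol in free energy (low modes after Grimme, 1 atm) above the reactant at its lowest located minimum at ωB97M-V/def2-TZVP//B3LYP-D3(BJ)/def2-SVP in the gas phase. With the standard state moved again, we write a barrier of 47.2 kcal/mol in free energy (low modes after Grimme, 1 M) above the reactant at its lowest located minimum at ωB97M-V/def2-TZVP//B3LYP-D3(BJ)/def2-SVP in the gas phase.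

Next we keep the geometries and change the level. The barrier in electronic energy above the reactant at its lowest located minimum in the gas phase, always with the saddle point and the minima on both sides as optimised at B3LYP-D3(BJ)/def2-SVP, comes to 44.1 kcal/mol at B3LYP-D3(BJ)/def2-SVP, 42.8 kcal/mol at B3LYP/6-31G(d), 50.6 kcal/mol at M06-2X/def2-TZVP and 51.7 kcal/mol at ωB97M-V/def2-TZVP. Going from B3LYP-D3(BJ)/def2-SVP to B3LYP/6-31G(d)//B3LYP-D3(BJ)/def2-SVP, in electronic energy in the gas phase, lowers the barrier, counted from the reactant at its lowest located minimum, by 1.2 kcal/mol. In the same comparison, going from B3LYP-D3(BJ)/def2-SVP to M06-2X/def2-TZVP//B3LYP-D3(BJ)/def2-SVP, in electronic energy in the gas phase, raises the barrier, counted from the reactant at its lowest located minimum, by 6.6 kcal/mol.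

Four more comparisons remain, and we take them in turn. First, going from the gas phase to a conductor-like polarizable continuum model of toluene at B3LYP-D3(BJ)/def2-SVP, in electronic energy, raises the barrier, counted from the reactant at its lowest located minimum, by 1.8 kcal/mol. Second, going from the gas phase to the SMD (solvation model based on density) continuum model of toluene at B3LYP-D3(BJ)/def2-SVP, in electronic energy, raises the barrier, counted from the reactant at its lowest located minimum, by 2.7 kcal/mol. Third, going from the gas phase to a conductor-like polarizable continuum model of acetonitrile at B3LYP-D3(BJ)/def2-SVP, in electronic energy, raises the barrier, counted from the reactant at its lowest located minimum, by 3.2 kcal/mol. Fourth, going from the gas phase to the SMD (solvation model based on density) continuum model of acetonitrile at B3LYP-D3(BJ)/def2-SVP, in electronic energy, raises the barrier, counted from the reactant at its lowest located minimum, by 4.4 kcal/mol.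

That leaves the place where the step leads. The path closes with a reaction energy in electronic energy between the minima at the two ends of the path at ωB97M-V/def2-TZVP//B3LYP-D3(BJ)/def2-SVP in the gas phase that comes to 26.8 kcal/mol. The same path gives a reaction energy in electronic energy between the minima at the two ends of the path at B3LYP-D3(BJ)/def2-SVP in the gas phase that comes to 25.2 kcal/mol. The products give a reaction energy in electronic energy between the separate, relaxed molecules of the two sides at ωB97M-V/def2-TZVP//B3LYP-D3(BJ)/def2-SVP in the gas phase that comes to 28.5 kcal/mol. The blind forecast of 24.0 kcal/mol for the reaction energy in electronic energy between the separate, relaxed molecules of the two sides at ωB97M-V/def2-TZVP//B3LYP-D3(BJ)/def2-SVP in the gas phase lies 4.5 kcal/mol under the calculated value.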